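Look at which groups sit on the reacting atoms, starting from the step as drawn: `C/[C:9](=[N:8]\C1CC1)[N-:2][N+:5]#[C:1]c1ccccc1F>>C[c:9]1[n:8](C2CC2)[c:1](-c2ccccc2F)[n:5][n:2]1`. What do you find at the one end? C1 carries an ortho-fluorophenyl group and is triple-bonded to N5, which bears the formal positive charge. N5 is joined to N2, which bears the formal negative charge. N2 is joined to C9, and C9 carries a methyl group and a double bond to N8. And at the other end? N8 carries a cyclopropyl group. Which bond must form? C1-N8 forms, and that closes a ring. The product ring has five members, and both formal charges are gone. Write the product with localised bonds: C1-N5 drops to a double bond, N2-C9 rises to a double bond and C9-N8 drops to a single bond. As drawn, from left to right, this step is a ring closure of an N-imidoyl nitrile imine to a 4H-1,2,4-triazole.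

Now you turn to the energies. The saddle point and the minima on both sides were optimised at B3LYP-D3(BJ)/def2-SVP, and each other level is a single point on those geometries. How high is the barrier to this closure? How far does the number differ from level to level? What is the reaction energy at each level? Here the level is B3LYP-D3(BJ)/def2-SVP in the gas phase, energies are told in electronic energy and a barrier is measured from the reactant at its lowest located minimum, save where something else is named.

Take the shift before the barriers. Set against B3LYP-D3(BJ)/def2-SVP, ωB97X-D/def2-TZVP//B3LYP-D3(BJ)/def2-SVP moves the barrier, counted from the reactant at its lowest located minimum, by 0.1 kcal/mol: the two values count as about the same; both barriers are in electronic energy in the gas phase. And the climb to the saddle point, level by level? The barrier in electronic energy above the reactant at its lowest located minimum in the gas phase, always with the saddle point and the minima on both sides as optimised at B3LYP-D3(BJ)/def2-SVP, comes to 5.5 kcal/mol at B3LYP-D3(BJ)/def2-SVP, 4.4 kcal/mol at ωB97M-V/def2-TZVP and 5.4 kcal/mol at ωB97X-D/def2-TZVP.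

What about the two ends of the path? From reactant to product, the calculation arrives at a reaction energy of -54.4 kcal/mol at B3LYP-D3(BJ)/def2-SVP in the gas phase, in electronic energy, between the reactant and the product, each at its lowest located minimum. Beside it stands a reaction energy of -64.0 kcal/mol at ωB97M-V/def2-TZVP//B3LYP-D3(BJ)/def2-SVP in the gas phase, in electronic energy, between the reactant and the product, each at its lowest located minimum. Next to that you have a reaction energy of -61.3 kcal/mol at ωB97X-D/def2-TZVP//B3LYP-D3(BJ)/def2-SVP in the gas phase, in electronic energy, between the reactant and the product, each at its lowest located minimum.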